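`C[B:8](C)[O:4][CH:5]=[CH2:2].Fc1cc(F)cc([CH:3]=[O:9])c1`

How much does the group on C3 matter to this boron shift? Take the step as drawn with the 3,5-difluorophenyl group in place: `C[B:8](C)[O:4][CH:5]=[CH2:2].Fc1cc(F)cc([CH:3]=[O:9])c1>>C[B:8](C)[O:9][C@H:3](c1cc(F)cc(F)c1)[CH2:2][CH:5]=[O:4]`. The boron partner `C=COB(C)C` is the same in both reactions. The one change is in the aldehyde: `O=Cc1cc(F)cc(F)c1` gives way to `O=CC1CCC1`, a cyclobutyl group where the 3,5-difluorophenyl group stood. Nothing else on the drawing moves.

Now read the bonds off the structures. C2-C3 forms, B8-O9 forms, and O4-B8 breaks. C2-C5 drops to a single bond, C5-O4 rises to a double bond, and O9-C3 drops to a single bond. So boron moves from O4 to O9, and C2 ends up joined to C3. The changed group sits right on C3, an atom that gains a bond. O9 is the neighbour of C3, and it gains a bond as well. O4 sits on the other side of B8.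

That leaves plain questions. Does swapping the group change the barrier? Does it reach the new carbon-carbon bond? Do the boron bonds feel it at all? And where does the step end?

For the energies, unless something else is named, barriers are counted from the separated molecules and given in electronic energy, in the gas phase, at ωB97M-V/def2-TZVP//B3LYP-D3(BJ)/def2-SVP. On the barrier itself, going from the 3,5-difluorophenyl member to the cyclobutyl member lowers the barrier in electronic energy above the separated molecules at ωB97M-V/def2-TZVP//B3LYP-D3(BJ)/def2-SVP in the gas phase by 2.4 kcal/mol, from 3.9 kcal/mol to 1.5 kcal/mol.

Now the two saddle points, one bond at a time. Charges are IAO charges and bond orders are Wiberg bond orders in the IAO basis, at B3LYP-D3(BJ)/def2-SVP. The bond to look at now is the one on the changed carbon. C2-C3 at the transition state of the 3,5-difluorophenyl member, 2.21 Å, is shorter than that bond at the transition state of the cyclobutyl member, 2.26 Å. On C3 itself, the charge on C3 at the transition state of the 3,5-difluorophenyl member, 0.21 e, is more negative than that at the transition state of the cyclobutyl member, 0.24 e. C2, at the other end of that bond, carries a charge of -0.39 e on C2 at the transition state of the 3,5-difluorophenyl member, against a charge of -0.41 e on C2 at the transition state of the cyclobutyl member.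

Next come B8-O9 and O4-B8, the two bonds at boron. The two members are about the same in the B8-O9 distance, the O4-B8 distance, the charge on O4, the charge on B8 and the charge on O9, all at the transition state. Set these two bonds against each other inside each member. B8-O9 at the transition state of the 3,5-difluorophenyl member, 1.56 Å, and O4-B8, 1.54 Å, are about the same, while B8-O9 at the transition state of the cyclobutyl member, 1.58 Å, is longer than O4-B8, 1.53 Å.

How far has each bond come? B8-O9 is further along than O4-B8 at the transition state of the 3,5-difluorophenyl member. At the transition state of the cyclobutyl member, B8-O9 is further along than O4-B8, and O4-B8 and C2-C3 are about equally far along at the transition state of the cyclobutyl member.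

Where does each saddle point sit along the path? The transition state of the 3,5-difluorophenyl member is central, and the transition state of the cyclobutyl member is early.

And the end of the step? The reaction energy in electronic energy between the separate, relaxed molecules of the two sides at ωB97M-V/def2-TZVP//B3LYP-D3(BJ)/def2-SVP in the gas phase for the cyclobutyl member, -28.0 kcal/mol, is lower than that for the 3,5-difluorophenyl member, -25.7 kcal/mol.

Last, the same two barriers once again, from the geometry step. The barrier in electronic energy above the separated molecules at B3LYP-D3(BJ)/def2-SVP in the gas phase for the 3,5-difluorophenyl member, -1.3 kcal/mol, is higher than that for the cyclobutyl member, -3.0 kcal/mol.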